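A: What the forecaster could see was the drawn reaction, `[O-][N+](=O)c1ccccc1/C(O)=C1\C(=CC[CH:5]=[C:9]1[O:2][CH2:4][CH:1]=[CH2:8])Cl>>[O-][N+](c1c(cccc1)/C(O)=C1/[C:9](=[O:2])[C@@H:5]([CH2:8][CH:1]=[CH2:4])CC=C1Cl)=O`, along with the bonds that change, the level, the medium and the question asked. It saw no number of the calculation.

B: What can be read off the drawing?

A: C8-C5 forms and C4-O2 breaks. In the reactant O2 joins C9 to C4. In the product O2 is a ketone oxygen on C9, and the allyl unit is bonded to C5 through C8.

B: Name the step.

A: In kind, the step is the Claisen rearrangement of an allyl enol ether.

B: What did the forecaster make of the barrier?

A: The forecaster took the unsubstituted parent as its reference. It reasoned that the polarized enol substituent on C9 would weaken the carbon-oxygen bond at the transition state. It expected that substituent to stabilize the dipolar character of the transition state as well. It also expected the contact between the enol hydroxyl group and O2 to strengthen as O2 gained carbonyl character. A clearly exothermic step should favour a lower transition state, the forecaster argued.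

B: Did it count anything against that?

A: It expected some cost from lost delocalization in the conjugated reactant. It expected a further cost from C5 pyramidalizing within the ring. The forecaster concluded that the barrier would lie below that of the parent.

B: And the geometry?

A: The forecaster expected a transition state somewhat looser than the parent's because of the polarized substituents. It expected C4-O2 to be clearly stretched and the forming C8-C5 bond to remain long.

B: What is the barrier, then?

A: The neural network potential OrbMol v2 supplied the energies and geometries. The zero is the minimum at the start of the path, in gas-phase electronic energy. The calculation arrives at a barrier that comes to 23.7 kcal/mol. The blind guess of 25.0 kcal/mol for the barrier turned out 1.3 kcal/mol too high. The barrier belongs to one starting conformer.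

B: What about the energy of the whole step?

A: The step comes with a reaction energy of -26.6 kcal/mol from the first minimum to the last.

B: How far have the bonds changed at the transition state?

A: GFN2-xTB supplied the bond orders, of Wiberg's kind. The saddle point has a bond order of 0.31 for C8-C5 at the transition state and a bond order of 0.44 for C4-O2. Within the allyl unit it shows a bond order of 1.37 for C1-C4 and a bond order of 1.56 for C8-C1. On the ring side it shows a bond order of 1.45 for C9-C5 and a bond order of 1.30 for O2-C9.

B: Now the lengths, with the new carbon-carbon bond taken up next.

A: The product has C8-C5 at 1.55 Å at the path's product end, and the saddle point has C8-C5 measuring 2.26 Å in the transition structure. The guess of 2.35 Å for C8-C5 proved 0.09 Å too long.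

B: And the carbon-oxygen bond?

A: The reactant has a C4-O2 length of 1.45 Å in the path's first minimum, and the saddle point has a C4-O2 distance of 1.91 Å in the transition state. The forecast of 2.00 Å for C4-O2 lay 0.09 Å too long. The potential was built to copy ωB97M-V with def2-TZVPD. A shift fitted to DFT on similar steps lowered the energy of the saddle point by three tenths of a kcal/mol. The drawing leaves out a hydrogen bond from a hydroxyl hydrogen to O2, present at all three points.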